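Problem. The four-membered lactam `C=C1CNC1=O`, which carries an exocyclic methylene group, splits into two cumulated products in the step `C=[C:8]1[C:4](=O)[NH:2][CH2:6]1>>C=[C:8]=[CH2:6].O=[C:4]=[NH:2]`. How high is the barrier, and how long are the two breaking bonds C4-C8 and C6-N2 at the transition state? The convention for the answer is this: unless something else is named, an energy here is an electronic energy at B3LYP-D3/TZVP in the gas phase, and a barrier is counted from the reactant as the data set optimised it on its own. The energies are the RGD1 data set's own, at B3LYP-D3/TZVP; the set assigned the saddle point to this reaction with a trained classifier and reports no path followed from it at a DFT level; bond orders and charges are ours, at B3LYP-D3(BJ)/def2-SVP on the data set's geometries.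

Solution. The ring of the reactant holds four atoms: C8, C4, N2 and C6. C8 bears the exocyclic methylene group, C4 bears the carbonyl oxygen, N2 bears a hydrogen, and C6 is a methylene group. In the products, C8 and C6 belong to `C=[C:8]=[CH2:6]`, while C4 and N2 belong to `[NH:2]=[C:4]=O`. Two ring bonds therefore have to go: C4-C8 breaks and C6-N2 breaks. The other two ring bonds stay, and each is drawn single in the reactant: C6-C8 rises to a double bond, and N2-C4 rises to a double bond. All four reacting atoms are ring atoms, so the transition state is a ring of four atoms.

What has to be settled next is how the two cleavages share the work at the saddle point. The forecaster reasoned that an evenly balanced opening of such a ring should be electronically disfavoured, so that one bond would be stretched more than the other. It reasoned that stretching C6-N2 would push electron density onto the amide nitrogen, where the neighbouring carbonyl group could take it up. The forecaster thought that the deficiency left at C6 could be spread in an allyl-like manner over C8 and its methylene group. Stretching C4-C8 would, in the forecaster's view, place charge on an acyl carbon and a vinyl carbon without such support. It therefore expected C6-N2 to be the more broken bond, with C4-C8 still partly bonded.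

The geometry of the saddle point shows 1.86 Å for C4-C8 and 2.30 Å for C6-N2 at the transition state. On the carbon-carbon bond, the forecast of 1.95 Å for C4-C8 came out 0.09 Å too long, which counts as a hit. On the carbon-nitrogen bond, the forecast of 2.15 Å for C6-N2 came out 0.15 Å too short, which counts as a hit. For the electronic side of the same question, the bond orders are of Wiberg's kind, in the IAO basis and the charges are IAO charges, at B3LYP-D3(BJ)/def2-SVP on the data set's geometries. On how far each has come: C4-C8 stands at 53% of its change in bond order at the transition state, and C6-N2 stands at 79% of its change in bond order. The two retained ring bonds appear as C6-C8 with a bond order of 1.41 and N2-C4 with a bond order of 1.60. The charges that go with the cleavage of the carbon-nitrogen bond are -0.58 e on N2 and -0.09 e on C6.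

The remaining question is the height of the barrier. The forecaster expected a demanding step. It argued that opening the small ring should help, but that both products would be stabilised less than an ordinary amide. It also held that the transition state would have to give up part of the amide conjugation while two orthogonal pi systems are built. The forecaster judged that the exocyclic methylene group would give only limited assistance. The calculation gives a 57.0 kcal/mol barrier in electronic energy at B3LYP-D3/TZVP in the gas phase (above the reactant as the data set optimised it on its own). On this quantity, the blind forecast of 48.0 kcal/mol for the barrier in electronic energy at B3LYP-D3/TZVP in the gas phase (above the reactant as the data set optimised it on its own) came out 9.0 kcal/mol too low. For the balance between the two sides the calculation gives a reaction energy of 13.1 kcal/mol in electronic energy at B3LYP-D3/TZVP in the gas phase (between the molecules of the two sides, each as the data set optimised it on its own). The back reaction of the two cumulenes faces a 43.9 kcal/mol reverse barrier in electronic energy at B3LYP-D3/TZVP in the gas phase (above the separate products, each as the data set optimised it on its own).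

Answer: a barrier of 57.0 kcal/mol in electronic energy at B3LYP-D3/TZVP in the gas phase (above the reactant as the data set optimised it on its own); C4-C8 at 1.86 Å and C6-N2 at 2.30 Å at the transition state.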